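Look at the groups around the reacting atoms in `C/[CH:7]=[CH:2]\[C:6](=[O:3])[NH:9]O>>C[CH:7]([CH:2]=[C:6]=[O:3])[NH:9]O`: C7 bears a methyl group and one hydrogen, C2 bears one hydrogen, C6 bears the carbonyl oxygen O3, and N9 bears a hydroxy group and one hydrogen. A class here gathers steps in which the same bonds change; in this step a carbon-nitrogen bond forms, a carbon-nitrogen bond breaks, a carbon-carbon single bond becomes a double bond and a carbon-carbon double bond becomes a single bond; its fellow members are steps that start from one molecule, from two public data sets, recomputed here. The class takes in which changing bonds share an atom and leaves out all else in a structure; in size the members go up to 9 non-hydrogen atoms.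

What are you looking at here? The reactant is a hydroxamic acid whose carbonyl carbon C6 is attached to the carbon-carbon double bond C2-C7, and as drawn the methyl group and C6 stand cis across that bond. Which bonds change? N9-C6 breaks, and N9-C7 is the new bond. C2-C7 drops to a single bond, and C6-C2 rises to a double bond. What about the saddle point? There, four of the labelled atoms, N9, C6, C2 and C7, form a ring, and O3 lies outside it. And what is new in the product? It is a ketene: C6 bears O3 and C2 by double bonds, and the saturated carbon C7 now bears the nitrogen.

Both barriers count from the minimum at the reactant end of the path, at B3LYP-D3(BJ)/def2-SVP in the gas phase, with geometries and harmonic frequencies of that level; in this class one molecule passes through the saddle point. A barrier with zero-point energy is the electronic barrier plus the change in the energy that vibrations retain at absolute zero. This step's barrier is 51.0 kcal/mol in electronic energy and 49.7 kcal/mol with zero-point energy: a correction of -1.3 kcal/mol. Counted over 165 of the class's steps, the correction has a median of -1.8 kcal/mol; the middle four fifths reach from -2.9 kcal/mol to -1.1 kcal/mol; the step told here lies inside that range. With 1.8 kcal/mol taken off, the electronic barrier met the barrier with zero-point energy within 1.1 kcal/mol in at least four of five counted steps; the same serves for a further step of the class. The rule's answer for this step is 49.2 kcal/mol, the calculated barrier 49.7 kcal/mol; they part by 0.5 kcal/mol: inside the margin.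

How often such an estimate holds was counted on some computed cases of the class; for further cases it may hold less often.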